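Two bonds have to be made and one broken in `N#C[C:9]#[CH:4].C[BH:6]C>>C[B:6](C)[C:9](C#N)=[CH2:4]`: C9-B6 and C4-H6 form, and B6-H6 breaks. As drawn, from left to right, this step is a hydroboration of an alkyne by a free monomeric borane, boron and hydrogen adding to one side over four centres. The alkyne `[CH:4]#[C:9]C#N` has a carbon-carbon triple bond between C4, which carries one hydrogen, and C9, which carries the cyano group and no hydrogen. The borane `C[BH:6]C` has three substituents on B6: two methyl groups and H6. Of the two alkyne carbons, B6 takes the one with the cyano group, and H6 takes the terminal one. In the product `[CH2:4]=[C:9](C#N)[B:6](C)C`, C9 bears boron with its two methyl groups as well as the cyano group, and is double-bonded to C4, a methylene end whose two hydrogens include H6; B6 now has three carbon substituents. Barriers from the separated molecules, in electronic energy, in the gas phase, on geometries optimised at B3LYP-D3(BJ)/def2-SVP. +1.1 kcal/mol: by so much this step's barrier moves from B3LYP-D3(BJ)/def2-SVP, 5.4 kcal/mol, to ωB97M-V/def2-TZVP, 6.5 kcal/mol. The moves of 126 steps computed alike in its class have the median +2.0 kcal/mol; the middle eight tenths reach from +1.1 kcal/mol to +3.4 kcal/mol: this step lies at the lower edge of that span. The barrier at ωB97M-V/def2-TZVP of a next step computed alike is estimated by its barrier at B3LYP-D3(BJ)/def2-SVP with the class's median added, give or take 1.4 kcal/mol: eight of ten or more of the counted steps lay inside. Left as they are, this step's two barriers are 1.1 kcal/mol apart; adding the median gives 7.4 kcal/mol and leaves 0.9 kcal/mol: within the allowance. This step is itself among the 126 steps counted.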